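How far along its path does the saddle point of this step lie, and where does that stand among the steps of its class?

On the left, `C=CC[N+:5](=[CH2:4])[O-:1]` has an allyl group on N5, and the two remaining neighbours of N5 are O1 and the methylene end C4, which bears two hydrogens. The other reactant, `CCO[C:3]#[CH:9]`, has an ethoxy group on C3, attached through its ether oxygen, and the second alkyne carbon, C9, bears one hydrogen. N5 is drawn with a positive formal charge and O1 with a negative one. On the right stands `C=CC[N:5]1[CH2:4][CH:9]=[C:3](OCC)[O:1]1`, a neutral molecule with a ring of five atoms. The step drawn here, read from left to right, is a 1,3-dipolar cycloaddition of a nitrone to an alkyne.

Setting the two sides against each other gives the account of the step. The unit C4, N5, O1 offers its two ends, and the unit C9, C3 offers its two carbons. Two bonds form. C4-C9 joins the methylene end to the alkyne carbon that bears the hydrogen. O1-C3 joins the oxygen to the alkyne carbon that bears the ethoxy group. No bond breaks as drawn. C4-N5 drops to a single bond. C9-C3 is drawn triple on the left and double on the right. N5-O1 is drawn single on both sides.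

The groups keep their places. In the product, C3 bears the ethoxy group, so two oxygens are attached to it: O1 and the ether oxygen. C3 is also double-bonded to C9, which keeps its hydrogen. C4 keeps its two hydrogens and is bonded to N5 and C9. N5 bears the allyl group and is bonded to C4 and O1. The carbon-carbon double bond of the allyl group is unchanged from left to right, and one methylene carbon separates it from N5. At the saddle point the reacting atoms C4, N5, O1, C3 and C9 form a ring of five atoms.

How far a bond has come means the share that it has made of its change in Wiberg bond order between the path's two ends; energies are electronic, at B3LYP-D3(BJ)/def2-SVP, in the gas phase, counted from the complex of the two partners. The step has a barrier of 13.0 kcal/mol and a reaction energy of -50.8 kcal/mol. At the saddle point C4-C9 measures 2.18 Å (bond order 0.33) and O1-C3 measures 2.32 Å (bond order 0.22). There the two forming bonds have come 27% of their way on the mean; in its class, 223 steps computed alike, the median is 31% and eight of ten lie between 28% and 33%: this step lies at the lower edge of that span, within a point of its end. These steps split at their median reaction energy, -43.3 kcal/mol: the more downhill half has its saddle points at a median of 29%, the other half at 32%: in this class the bonds have come less far at the saddle points of the more downhill steps; this step is of the more downhill half. Three classes computed alike, in the order of their median reaction energies, each with that median and with the median of how far the bonds have come at its saddle points: this step's class, 223 steps: -43.3 kcal/mol, 31%; a [2+2] cycloaddition of a ketene with a carbonyl compound to a beta-lactone, 342 steps: -30.7 kcal/mol, 34%; a cheletropic loss of sulfur dioxide from a 3-sulfolene to a diene, 408 steps: +1.1 kcal/mol, 54%. Eight of ten or more of the steps of this step's class keep within 3 points of its median; allow for as much on a next step of the class; less far the more downhill that next step is. At the more reliable ωB97M-V/def2-TZVP the median reaction energy for the cheletropic loss of sulfur dioxide from a 3-sulfolene to a diene would be about +14 kcal/mol in place of +1.1 kcal/mol.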